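Take this step, and read it from the drawing: `C#CC1=CC[O:7][CH2:5]1>>C#CC1=CC[O+:7]=[C-:5]1.[H][H]`. Sorted by what happens to the bonds, this step stands with steps that start from one molecule, from two public data sets, recomputed at one level, in which likewise a hydrogen-hydrogen bond forms, two carbon-hydrogen bonds break and a carbon-oxygen single bond becomes a double bond. Of a structure only the changing bonds, and which of them have an atom in common, decide on membership; 8 non-hydrogen atoms is the largest member's size.

Which bonds have to be made and broken? H5a-H5b forms, C5-H5a breaks, C5-H5b breaks, and O7-C5 rises to a double bond. You have two hydrogens on one carbon, C5, and they end up bonded to each other. What is the starting molecule? It is a five-membered ring of four carbons and one oxygen, O7, with one carbon-carbon double bond in the ring and an ethynyl group on one of the two alkene carbons. Where is C5? It is the ring methylene between O7 and the ethynyl-bearing carbon, and H5a and H5b are its two hydrogens. On its other side, O7 is bonded to a second ring methylene. At the saddle point, C5, H5a and H5b make up a three-membered ring, and O7 lies outside it. What do you get at the end? You get two products: a hydrogen molecule, and a ring in which C5 carries no hydrogen and bears a formal negative charge, while O7 bears a formal positive charge.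

In this class one molecule passes through the saddle point; level, geometries and harmonic frequencies: B3LYP-D3(BJ)/def2-SVP, gas phase; both barriers count from the minimum at the reactant end of the path. No vibration is ever at rest; what all of them keep at absolute zero is the zero-point energy, and its change enters the barrier. This step's barrier is 81.6 kcal/mol in electronic energy and 75.0 kcal/mol with zero-point energy: a correction of -6.6 kcal/mol. The class is counted over 64 steps: their median correction is -6.6 kcal/mol, and four in five of them fall between -7.0 kcal/mol and -6.3 kcal/mol; the step told here lies inside that range. To estimate a further step of this class, take 6.6 kcal/mol off its electronic barrier and expect to be within 0.4 kcal/mol, as for at least four in five counted steps. For this step the median correction gives 75.0 kcal/mol, the computed barrier 75.0 kcal/mol: a gap of 0.0 kcal/mol, inside the margin.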